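What barrier does the step `CC[C:5](CC)=[N+:8](C)[BH3-:6]>>CC[CH:5](CC)[N:8](C)[BH2:6]` have in two kinds of calculation, and what allowance does that give a next step of its class? The bond H6-C5 has to be made and the bond B6-H6 has to be broken. As drawn, from left to right, this step is a hydride shift from boron to carbon in the Lewis adduct of a borane and an imine. The step starts from the Lewis adduct of the borane and the imine, and the B-N bond stays; the saddle point and the path are computed here for that adduct alone, in the gas phase. In the reactant, boron B6 carries three hydrogens, H6 among them, and a formal negative charge, and a single bond joins it to N8. N8 carries the formal positive charge and a methyl group, and a double bond joins it to C5. C5 bears two ethyl groups. The C5-N8 bond drops to a single bond. In the product, C5 bears the former H6, N8 is neutral with three single bonds, and B6 is neutral with two hydrogens. Counted from the reactant at its lowest located minimum: electronic energies, gas phase, geometries from B3LYP-D3(BJ)/def2-SVP throughout. 28.2 kcal/mol at B3LYP/def2-SVP, 27.7 kcal/mol at B3LYP-D3(BJ)/def2-SVP: this step's barrier moves by -0.5 kcal/mol between the two. Of its class 108 steps are computed alike: for them that move has a median of 0.0 kcal/mol, and eight of ten lie between -0.5 kcal/mol and +0.6 kcal/mol: this step lies at the lower edge of that span. In the median the class hardly moves, by 0.0 kcal/mol: what matters is the allowance; on a next step computed alike the B3LYP/def2-SVP barrier and the class's median together estimate the barrier that B3LYP-D3(BJ)/def2-SVP would give, allowance 0.6 kcal/mol: in eight of ten cases or more a counted step stayed within the allowance. This step's own barriers, 28.2 kcal/mol at B3LYP/def2-SVP and 27.7 kcal/mol at B3LYP-D3(BJ)/def2-SVP, differ by 0.5 kcal/mol; the sum with the median, 28.2 kcal/mol, is 0.5 kcal/mol off, within the allowance. This step is itself among the 108 steps counted.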